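`O=C1CC/[N+:4](=[CH:2]\C2CC2)[N-:1]1.C[N:3]=[CH2:6]`

We have two bonds to make, C2-C6 and N1-N3, in the step `O=C1CC/[N+:4](=[CH:2]\C2CC2)[N-:1]1.C[N:3]=[CH2:6]>>C[N:3]1[N:1]2C(=O)CC[N:4]2[C@@H:2](C2CC2)[CH2:6]1`. On the way, C2-N4 drops to a single bond and C6-N3 drops to a single bond. Let us look at the partners on the board. In `O=C1CC/[N+:4](=[CH:2]\C2CC2)[N-:1]1` the positive formal charge stands on N4 and the negative one on N1, and C2 carries the cyclopropyl group. In `[CH2:6]=[N:3]C` the methyl group stands on N3, and C6 is the methylene end. The product `CN1C[C@H](C2CC2)N2CCC(=O)N12` has two fused five-membered rings and keeps the cyclopropyl ring.

How high is the barrier of this step? Which number do we mean by that word once the kind of energy changes? From which starting point do we count, and where does the step end? As drawn, from left to right, this step is a 1,3-dipolar cycloaddition of an azomethine imine to an imine. This way round is one of two ways in which these two partners could add; calculation alone does not settle which way such partners take in an experiment. The saddle point we discuss has the exo shape.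

We start with a convention for the board: unless something else is named, barriers are counted from the separated molecules and given in electronic energy, in the gas phase, at ωB97M-V/def2-TZVP//B3LYP-D3(BJ)/def2-SVP. The calculation gives this step a barrier of 14.9 kcal/mol in electronic energy above the separated molecules at ωB97M-V/def2-TZVP//B3LYP-D3(BJ)/def2-SVP in the gas phase. Zero-point energy brings us to a barrier of 16.7 kcal/mol in electronic energy with zero-point energy above the separated molecules at ωB97M-V/def2-TZVP//B3LYP-D3(BJ)/def2-SVP in the gas phase. The enthalpy of activation is the heat content of the saddle point minus that of the starting molecules, with the thermal and pressure-volume terms included. With enthalpy we reach a barrier of 15.8 kcal/mol in enthalpy above the separated molecules at ωB97M-V/def2-TZVP//B3LYP-D3(BJ)/def2-SVP in the gas phase. Turning to free energy, we write down a barrier of 30.2 kcal/mol in free energy (harmonic, 1 atm) above the separated molecules at ωB97M-V/def2-TZVP//B3LYP-D3(BJ)/def2-SVP in the gas phase. The treatment of the low modes is the next thing to vary, and it gives a barrier of 30.1 kcal/mol in free energy (low modes after Grimme, 1 atm) above the separated molecules at ωB97M-V/def2-TZVP//B3LYP-D3(BJ)/def2-SVP in the gas phase. The standard state comes next, and there we find a barrier of 28.2 kcal/mol in free energy (low modes after Grimme, 1 M) above the separated molecules at ωB97M-V/def2-TZVP//B3LYP-D3(BJ)/def2-SVP in the gas phase.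

Now the starting point of the count. The two partners also form a complex, and that minimum is a zero of its own. From here the calculation has a barrier of 22.6 kcal/mol in electronic energy above the complex of the two partners at ωB97M-V/def2-TZVP//B3LYP-D3(BJ)/def2-SVP in the gas phase. Back in free energy, this zero carries a barrier of 25.3 kcal/mol in free energy (low modes after Grimme, 1 M) above the complex of the two partners at ωB97M-V/def2-TZVP//B3LYP-D3(BJ)/def2-SVP in the gas phase. For the distance between the two zeros, counted from the complex of the two partners the barrier in electronic energy at B3LYP-D3(BJ)/def2-SVP in the gas phase is 9.9 kcal/mol higher than counted from the separated molecules. The depth of the complex is no sharp number here: in a double-zeta basis close partners borrow each other's basis functions, and that lowers both the complex and the transition state by a few kcal/mol against the separated molecules.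

Where does the step lead?

The step has a -4.5 kcal/mol reaction energy in electronic energy between the minima at the two ends of the path at B3LYP-D3(BJ)/def2-SVP in the gas phase. It also has a -9.1 kcal/mol reaction energy in electronic energy between the minima at the two ends of the path at ωB97M-V/def2-TZVP//B3LYP-D3(BJ)/def2-SVP in the gas phase.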